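Bonds to make and break in `c1cc([C@H](Oc2cccc(c2)/C(N)=N\[H])C(N(C[CH:5]=[CH2:9])c2c(cc(-n3cccc3)c(Cl)[c:7]2)Cl)=O)ccc1>>C1N(c2[c:7]([C@@H:5]1[CH2:9])c(c(cc2Cl)-n1cccc1)Cl)C([C@@H](Oc1cc(ccc1)/C(N)=N\[H])c1ccccc1)=O`: C5-C7 forms, and no bond breaks outright. C9-C5 falls to a single bond. The step is a closure of a five-membered ring by an aryl radical onto an allyl group.

Now the atoms. C7 is the radical carbon of the aryl ring, flanked by the ring carbon bearing the amide nitrogen and by a ring carbon bearing chlorine. C5 is the inner alkene carbon, bonded to the methylene on that nitrogen, and C9 is the terminal alkene carbon. The aryl ring also carries a second chlorine and a pyrrole ring, joined through the pyrrole nitrogen. The new ring holds the amide nitrogen, its methylene, C5, C7 and the aryl carbon bonded to that nitrogen. C9 stays outside this ring as a methylene radical on C5.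

Open questions: how close are C5 and C7 at the saddle, and how long is C9-C5 there? For reference, the alkene has a C9-C5 distance of 1.32 Å at the reactant end of the path. The computation yields C5-C7 measuring 2.32 Å at the saddle, along with C9-C5 of length 1.35 Å at the saddle point. The other side of the arrow shows C5-C7 at 1.52 Å at the path's product end, along with C9-C5 at 1.49 Å in the path's last minimum.

Next, the energies. For these, counting starts at the reactant-side minimum, with gas-phase free energy (1 atm, 298 K, low modes after Grimme). Energies and coordinates are those of OrbMol v2, which is a neural network potential. How high is the climb? The computation gives a barrier of 4.5 kcal/mol. And where does the step finish? This closure comes with a -32.2 kcal/mol reaction energy between the minima at either end. The barrier belongs to a single initial conformer. The potential was fitted to ωB97M-V in def2-TZVPD.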